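`[CH:1]#[N+:7][S-:3].CN(c1ccccc1)[C:5]#[N:8]`

In both reactions the same molecule, `CN([C:5]#[N:8])c1ccccc1`, offers its cyano group, C5 and N8, to a partner built on a chain of C1, N7 and S3, with a triple bond between C1 and N7. For the hydrogen member the reaction is `[CH:1]#[N+:7][S-:3].CN(c1ccccc1)[C:5]#[N:8]>>CN(c1ccccc1)[c:5]1[s:3][n:7][cH:1][n:8]1`. Two new bonds form in the same step, C1-N8 and S3-C5. The product, `CN(c1ccccc1)[c:5]1[n:8][cH:1][n:7][s:3]1`, holds a five-membered ring with two nitrogens and one sulfur. Only the group on C1 differs between the two reactions: hydrogen in one member, and difluoromethyl in the other, whose partner is `FC(F)[C:1]#[N+:7][S-:3]`. C1 is one end of the new bond C1-N8, and the group sits directly on this reacting atom. S3, the atom of the same partner that forms the other new bond, lies two bonds from C1. What does this one change do to the barrier? What happens at the transition state, at the substituted carbon and at the sulfur end of the chain?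

Unless something else is named, an energy here is an electronic energy at ωB97M-V/def2-TZVP on geometries from B3LYP-D3(BJ)/def2-SVP in the gas phase, and a barrier is counted from the separated molecules. For the barrier, the calculation finds that from the hydrogen member to the difluoromethyl member the barrier in electronic energy above the separated molecules at ωB97M-V/def2-TZVP//B3LYP-D3(BJ)/def2-SVP in the gas phase goes down by 3.1 kcal/mol, from 9.5 kcal/mol to 6.4 kcal/mol.

The next bond to ask about is C1-N8, which ends on the substituted carbon, and then S3-C5. The bond orders are of Wiberg's kind, in the IAO basis, at B3LYP-D3(BJ)/def2-SVP. How long is each of the two at the transition state, and how far has each changed? The two members are about the same in the C1-N8 distance, the S3-C5 distance, the share of its change in bond order that C1-N8 has made and the share of its change in bond order that S3-C5 has made, all at the transition state. As for the place of the saddle point on the path, the transition state is early in both members.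

Where does each step end? In the calculation, the reaction energy in electronic energy between the separate, relaxed molecules of the two sides at ωB97M-V/def2-TZVP//B3LYP-D3(BJ)/def2-SVP in the gas phase for the difluoromethyl member, -71.6 kcal/mol, is lower than that for the hydrogen member, -65.5 kcal/mol. For the barriers at the level of the geometries, the barrier in electronic energy above the separated molecules at B3LYP-D3(BJ)/def2-SVP in the gas phase for the difluoromethyl member, 2.3 kcal/mol, is lower than that for the hydrogen member, 5.3 kcal/mol.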